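`CCC[C:7]([N-:3][N+:1]#[C:9]C)=[C:6](C)[CH3:4]`

Student: How does H4 get from C4 to C9 in this nitrile imine, and what does that cost?

Tutor: How is H4 shared between C4 and C9 at the saddle point? Start with the drawing: `CCC[C:7]([N-:3][N+:1]#[C:9]C)=[C:6](C)[CH3:4]>>CCC/[C:7](=[N:3]/[N:1]=[CH:9]/C)[C:6](C)=[CH2:4]`. The step drawn here, read from left to right, is a [1,6] shift of hydrogen from a methyl group, cis to the dipole on the far carbon of the vinyl group, to the nitrile carbon of an N-vinyl nitrile imine, giving an azine. This shift is one of two rival steps of this nitrile imine, and this calculation does not show it to beat the other, ring closure to a 4H-pyrazole.

Now read the left side atom by atom. C9 carries a methyl group and is triple-bonded to N1, which bears the positive charge. N1 is joined to N3, which bears the negative charge. N3 is joined to C7, which carries the propyl group and a double bond to C6. C6 carries a methyl group and also C4, the methyl group holding H4.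

On the right, H4-C9 forms and H4-C4 breaks. C4-C6 rises to a double bond, C7-N3 rises to a double bond, and C6-C7 drops to a single bond. N1-C9 is a double bond on the right, and the formal charges are gone.

What scale do the two ends give us? The hydrogen begins with H4-C4 at 1.11 Å at the reactant end of the path and comes to rest with H4-C9 at 1.11 Å at the product end of the path. Between those two ends, the optimised saddle point has H4-C9 at 1.39 Å and H4-C4 at 1.34 Å at the transition state.

How far has each bond come? Note that the bond orders are of Wiberg's kind, in the IAO basis and the charges are IAO charges, at B3LYP-D3(BJ)/def2-SVP. The hydrogen is held by a bond order of 0.42 for H4-C9 at the transition state and a bond order of 0.51 for H4-C4. In terms of progress, H4-C9 has made 45% of its change in bond order, and H4-C4 has made 47% of its change in bond order. H4-C4 and H4-C9 are about equally far along at the transition state.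

What about the chain of heavy atoms between C4 and C9? That same structure has a bond order of 1.28 for C4-C6 at the transition state, a bond order of 1.30 for C7-N3 and a bond order of 1.45 for C6-C7.

Where does this point lie between the two ends? The two forming and breaking bonds have made 46% of their change in bond order on average, and the saddle point is central. As for the course of the shift, the path runs in one stage.

What charge does the hydrogen carry on its way? The calculation puts 0.13 e on H4 at the reactant end of the path and 0.12 e on H4 at the transition state.

That leaves your question of cost. Note that here the level is PBE0-D3(BJ)/def2-SVP//B3LYP-D3(BJ)/def2-SVP in the gas phase, energies are told in enthalpy and a barrier is measured from the minimum at the reactant end of the path, save where something else is named. The climb to the saddle point comes out as a 15.0 kcal/mol barrier at PBE0-D3(BJ)/def2-SVP//B3LYP-D3(BJ)/def2-SVP in the gas phase, in enthalpy, above the minimum at the reactant end of the path.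

And where does the step end? The azine lies at the close of the path, with a reaction energy of -20.6 kcal/mol at PBE0-D3(BJ)/def2-SVP//B3LYP-D3(BJ)/def2-SVP in the gas phase, in enthalpy, between the minima at the two ends of the path. For steps of this kind the more reliable ωB97M-V/def2-TZVP puts the reaction energy about 8 kcal/mol lower than PBE0-D3(BJ)/def2-SVP does, which would make it about -29 kcal/mol in enthalpy for this step. For steps of this kind ωB97M-V/def2-TZVP puts the barrier about 3 kcal/mol higher than PBE0-D3(BJ)/def2-SVP does.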